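Which bonds have to be made and broken, and between which labelled atoms, in this reaction: `CC(C)C/[CH:5]=[CH:8]/[CH2:1][N:3]=[N+:4]=[N-:7]>>CC(C)C[C@@H:5]([CH:8]=[CH2:1])[N:7]=[N+:4]=[N-:3]`?

As drawn, from left to right, this step is a [3,3]-sigmatropic shift of an allylic azide (Winstein rearrangement).

One bond forms and one breaks: N7-C5 forms and N3-C1 breaks. The bond between carbon and nitrogen is lost at C1, and a new one stands at C5.

What does the reactant hold at these atoms? It is an open chain with no ring. C1 is a methylene carbon bearing the azide group through N3. C1 is joined to C8, and C8 carries a double bond to C5, drawn trans. C5 bears one hydrogen and an isobutyl group. Along the azide group N3 is joined to N4, and N4 to N7. N4 is the central atom with the formal plus charge, and N7 is the end atom with the formal minus charge.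

What becomes of the carbon chain? C8-C5 drops to a single bond, and C1-C8 rises to a double bond.

And the three nitrogens? They stay joined in the same sequence, and the azide group reaches carbon through its other end. N7 is now the atom on carbon, N3 is the end atom with the formal minus charge, and N4 keeps the formal plus charge.

What is new in the product? C8 and C1 form a terminal vinyl group, with C1 a methylene end that bears no nitrogen. C5 is a stereocentre, drawn as one enantiomer, and bears hydrogen, the isobutyl group, the vinyl group and N7.

Barriers from the reactant at its lowest located minimum, in electronic energy, in the gas phase, on geometries optimised at B3LYP-D3(BJ)/def2-SVP.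

23.9 kcal/mol at B3LYP-D3(BJ)/def2-SVP, 22.0 kcal/mol at B3LYP-D3(BJ)/def2-TZVP: this step's barrier moves by -1.9 kcal/mol between the two.

For that change the class's median is -2.3 kcal/mol over 54 steps computed alike; eight of ten lie between -2.6 kcal/mol and -1.6 kcal/mol; this step lies inside that span.

For a next step of this class computed alike: add the class's median to the barrier at B3LYP-D3(BJ)/def2-SVP and allow for 0.7 kcal/mol: in eight of ten or more of these steps the sum lay that near the barrier at B3LYP-D3(BJ)/def2-TZVP.

On this step itself 23.9 kcal/mol with the median added gives 21.6 kcal/mol, 0.4 kcal/mol from the 22.0 kcal/mol at B3LYP-D3(BJ)/def2-TZVP: within that allowance; with nothing added the two barriers lie 1.9 kcal/mol apart; this step is itself among the 54 steps counted.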